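The groups beside the reacting atoms can be read straight off the drawn reaction, `CC(=O)[N-:1][N+:6](C)=[CH2:4].CS[C:7]#[CH:3]>>CS[C:7]1=[CH:3][N:1](C(C)=O)[N:6](C)[CH2:4]1`. As drawn, from left to right, this step is a 1,3-dipolar cycloaddition of an azomethine imine to an alkyne. The left-hand partner, `[CH2:4]=[N+:6](C)[N-:1]C(C)=O`, offers a chain of three reacting atoms: N1, N6 and C4. N1 carries a formal negative charge and an acetyl group, attached through its carbonyl carbon. N6 carries a formal positive charge and a methyl group, and it stands in a double bond to C4. C4 is a methylene end with two hydrogens and no other group. The right-hand partner, `[CH:3]#[C:7]SC`, offers two reacting atoms, C7 and C3, joined by a triple bond. C7 bears a sulfur atom that carries a methyl group, and C3 bears one hydrogen. Each partner thus has one end that carries a group beyond hydrogen, N1 and C7, and one end that carries hydrogen alone, C4 and C3.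

Two bonds form as drawn. N1-C3 joins the acetyl-bearing nitrogen to the hydrogen-bearing alkyne carbon, and C4-C7 joins the methylene carbon to the sulfur-bearing alkyne carbon. Each new bond therefore links a substituted end of one partner to an unsubstituted end of the other. Two further bonds change order: C4-N6 drops to a single bond, and C7-C3 drops to a double bond. The bond between the two nitrogens is drawn single on both sides, and the carbonyl group of the acetyl is drawn unchanged. The product, `CS[C:7]1=[CH:3][N:1](C(C)=O)[N:6](C)[CH2:4]1`, is a neutral five-membered ring with its two nitrogens adjacent: N1 keeps the acetyl group, N6 the methyl group, C7 the sulfur group and C3 its hydrogen, and C4 is now a ring methylene.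

In this class two molecules meet at the saddle point; level, geometries and harmonic frequencies: B3LYP-D3(BJ)/def2-SVP, gas phase; both barriers count from the separated molecules. The energy that vibrations keep at absolute zero, the zero-point energy, differs between starting point and saddle point: that difference is added. This reaction's barrier: 4.9 kcal/mol in electronic energy, 5.8 kcal/mol with zero-point energy; the correction is +0.9 kcal/mol. In the 54 reactions counted for this class the median correction is +1.0 kcal/mol, four in five from +0.7 kcal/mol to +1.2 kcal/mol. For a further reaction of the class: its electronic barrier plus 1.0 kcal/mol, margin 0.3 kcal/mol: enough in at least four of five counted reactions. For this reaction the sum is 5.9 kcal/mol, the computed barrier 5.8 kcal/mol: a gap of 0.1 kcal/mol, inside the margin.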